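Fluoro member: `O=[C:4]=[CH:1]F.FC(F)(F)c1cccc([CH:6]=[O:2])c1>>O=[C:4]1[C@@H:1](F)[C@H:6](c2cccc(C(F)(F)F)c2)[O:2]1`

Bromo member: `O=[C:4]=[CH:1]Br.FC(F)(F)c1cccc([CH:6]=[O:2])c1>>O=[C:4]1[C@H:1](Br)[C@@H:6](c2cccc(C(F)(F)F)c2)[O:2]1`

One class holds both reactions shown: taken from left to right as drawn, either one is a [2+2] cycloaddition of a ketene with a carbonyl compound to a beta-lactone.

The aldehyde is the same in both reactions: `FC(F)(F)c1cccc([CH:6]=[O:2])c1`, a benzene ring with the trifluoromethyl group and, meta to it, the formyl carbon C6 with its oxygen O2. On the left-hand side of each reaction this aldehyde stands beside a ketene as a separate molecule. The ketene is `O=[C:4]=[CH:1]F` in the fluoro member and `O=[C:4]=[CH:1]Br` in the bromo member; in each, C4 is double-bonded to C1. On the right-hand side stands a single molecule, a beta-lactone with a four-membered ring. It is `O=[C:4]1[C@@H:1](F)[C@H:6](c2cccc(C(F)(F)F)c2)[O:2]1` in the fluoro member and `O=[C:4]1[C@H:1](Br)[C@@H:6](c2cccc(C(F)(F)F)c2)[O:2]1` in the bromo member, and its ring runs C1, C4, O2, C6. The right-hand side has two bonds that the left-hand side lacks: C1-C6 forms between the two carbons, and C4-O2 forms between the ketene's C4 and the aldehyde oxygen. C1-C4 drops to a single bond, and C6-O2 drops to a single bond. The one group that is changed is the halogen: fluorine in the fluoro member, bromine in the bromo member. On the left-hand side it sits directly on C1, an atom whose bonds change. On the right-hand side it sits on that same atom, now a ring carbon bonded to C4 and C6.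

Either member's reaction energy is a difference between the separate, relaxed molecules of the two sides: right-hand side less left-hand side; what is compared throughout is the reaction energy at B3LYP-D3(BJ)/def2-SVP in the gas phase; which member has the lower, that is the more negative, reaction energy is said only for differences above 1.0 kcal/mol; the same structures, optimised at B3LYP-D3(BJ)/def2-SVP, are used for both kinds of energy, and the harmonic frequencies come from that level; a molecule's zero-point-corrected energy takes in, beside the electronic energy, the energy that its harmonic vibrations keep at absolute zero. For the reaction energy in electronic energy the calculation returns -39.7 kcal/mol for the fluoro member and -31.7 kcal/mol for the bromo member; the difference comes to 8.0 kcal/mol, and the lower value belongs to the fluoro member. In the zero-point-corrected energy the fluoro member shows a reaction energy of -35.3 kcal/mol, the bromo member one of -27.5 kcal/mol; the two differ by 7.8 kcal/mol, with the fluoro member the lower. The bromo member's reaction energy less the fluoro member's equals the energy of an exchange on paper, in which the bromo member's reaction runs forwards and the fluoro member's backwards. As the kind of energy changes, the fluoro member's reaction energy shifts by +4.4 kcal/mol, the bromo member's by +4.2 kcal/mol; the difference between the two changes by 0.2 kcal/mol, from +8.0 kcal/mol to +7.8 kcal/mol. For this class the count runs over 461 pairs, which draw on 357 reactions: a pair's difference changes by a median of 0.2 kcal/mol, against 4.8 kcal/mol for a reaction energy alone, both as sizes; in eight pairs out of ten the change is 0.4 kcal/mol or less; a lower member can be named in electronic energy in 393 pairs: in the zero-point-corrected energy the same member is lower in 388, the other in none, and the call is too close in 5; this pair was itself counted. Given a further pair from this class, estimate the difference in the zero-point-corrected energy by the one in electronic energy; eight times out of ten the two lie within 0.4 kcal/mol; of the 393 ranked pairs the ranking survives in 388; the 0.2 kcal/mol of a difference compares with 4.8 kcal/mol for a reaction energy on its own: at least double; the accuracy of the harmonic treatment is not what these counts test. The rule, applied to this pair, misses by 0.2 kcal/mol, within the 0.4 kcal/mol allowed; and the fluoro member keeps the lower reaction energy from electronic energy to the zero-point-corrected energy.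

How often such an estimate holds was counted on some computed cases of the class; for further cases it may hold less often.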